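What happens to the barrier of this ring closure when the methylthio group on the diene is replaced by an acetyl group?

Let us take it slowly and begin with the drawing. The methylthio member is `CS/[CH:3]=[CH:2]/[CH:1]=[CH2:7].Fc1cccc([CH:4]=[O:8])c1>>CS[C@@H:3]1[CH:2]=[CH:1][CH2:7][O:8][C@H:4]1c1cccc(F)c1`. Its diene is `CS/[CH:3]=[CH:2]/[CH:1]=[CH2:7]`, and the aldehyde is `Fc1cccc([CH:4]=[O:8])c1`, with a fluorinated benzene ring on C4. The acetyl member uses the same aldehyde, and its diene is `CC(=O)/[CH:3]=[CH:2]/[CH:1]=[CH2:7]`. Only the group on C3 differs. Now see what that atom does. Two bonds form: C3-C4 joins one end of the diene to the carbonyl carbon, and C7-O8 joins the other end to the carbonyl oxygen. In the drawing, C2-C1 rises to a double bond, and C3-C2, C1-C7 and C4-O8 drop to single bonds. The product `CS[C@@H]1C=CCO[C@H]1c1cccc(F)c1` is a six-membered ring holding one oxygen. So the varied group sits directly on an atom that gains a bond.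

What could one foresee from the structures alone? The forecaster reasoned that the acetyl group would polarise the diene and make C7 the electrophilic end. It reasoned that the aldehyde oxygen would be the nucleophilic partner for that end. The two polarisations should then point the same way. The forecaster judged the methylthio group to be a donor that would put its large nucleophilic coefficient on C7. That terminus would have to bond to oxygen here, and the forecaster thought this a mismatch. A raised occupied orbital was expected to help, but the gain would be partly wasted on the wrong pairing of atoms. The forecaster concluded that the acetyl member would have the lower barrier and put a size on the gap.

Unless something else is named, an energy here is an electronic energy at ωB97M-V/def2-TZVP on geometries from B3LYP-D3(BJ)/def2-SVP in the gas phase and a barrier is counted from the separated molecules. The blind forecast that the acetyl member would have the lower barrier holds: the barrier in electronic energy above the separated molecules at ωB97M-V/def2-TZVP//B3LYP-D3(BJ)/def2-SVP in the gas phase for the methylthio member, 25.9 kcal/mol, is higher than that for the acetyl member, 24.1 kcal/mol. On the size of the gap, the blind forecast of 2.5 kcal/mol for the gap by which the acetyl member would lie below the other, both barriers taken in electronic energy above the separated molecules at ωB97M-V/def2-TZVP//B3LYP-D3(BJ)/def2-SVP in the gas phase, came out 0.7 kcal/mol too large, which counts as a hit. From the methylthio member to the acetyl member, the barrier in electronic energy above the separated molecules at ωB97M-V/def2-TZVP//B3LYP-D3(BJ)/def2-SVP in the gas phase of the acetyl member lies 1.8 kcal/mol below that of the methylthio member. The barrier in electronic energy above the separated molecules at B3LYP-D3(BJ)/def2-SVP in the gas phase for the acetyl member, 18.4 kcal/mol, is lower than that for the methylthio member, 19.5 kcal/mol.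

Now look inside each transition state. The reacting atoms form a ring of six atoms, exo in both members. The acetyl member is also s-cis, with the oxygen of its carbonyl group on the same side of its bond to C3 as the double bond C3-C2. A word on terms: bond orders are Wiberg bond orders in the IAO basis and charges are IAO charges, at B3LYP-D3(BJ)/def2-SVP. The varied group stands on C3. The bonds to ask about are C3-C4, which holds that atom, and then C7-O8 at the other end of the diene. The two members are about the same in the share of its change in bond order that C3-C4 has made, the share of its change in bond order that C7-O8 has made, the charge on C7 and the charge on O8, all at the transition state. Along the path, the transition state is central in both members. At the end of the path, the reaction energy in electronic energy between the separate, relaxed molecules of the two sides at ωB97M-V/def2-TZVP//B3LYP-D3(BJ)/def2-SVP in the gas phase for the methylthio member, -22.7 kcal/mol, and that for the acetyl member, -21.9 kcal/mol, are about the same.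

That leaves the two carbons of C3-C4. On C3, the atom that carries the varied group, the charge on C3 at the transition state of the acetyl member, -0.23 e, is more positive than that at the transition state of the methylthio member, -0.26 e. On C4, the carbonyl carbon, the charge on C4 at the transition state of the methylthio member, 0.13 e, is more negative than that at the transition state of the acetyl member, 0.18 e.

Does the charge on C4 at the transition state go along with the barrier?

In this pair the lower barrier in electronic energy above the separated molecules at ωB97M-V/def2-TZVP//B3LYP-D3(BJ)/def2-SVP in the gas phase goes with the more positive charge on C4 at the transition state.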